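Exam question: what is "the barrier" of the step `C[CH:2]=[N+:7]=[N-:9].C[C:8](C)=[S:3]>>C[C@@H:2]1[N:7]=[N:9][C:8](C)(C)[S:3]1`, and which numbers can stand for it?

Two bonds form, C2-S3 and N9-C8. No bond is lost outright: C2-N7 drops to a single bond, and S3-C8 drops to a single bond. The atoms C2, N7, N9, C8 and S3 make up the five-membered ring of the product, with C2 bonded to S3 and C8 bonded to N9.

As drawn, from left to right, this step is a 1,3-dipolar cycloaddition of a diazo compound to a thiocarbonyl group.

How high does the saddle point stand between these two ends? In which kind of energy is that height given, and from which zero is it counted?

What follows is electronic energy at ωB97M-V/def2-TZVP on geometries from B3LYP-D3(BJ)/def2-SVP in the gas phase wherever nothing else is named, with each barrier counted from the separated molecules. For the bare electronic energy the calculation has a barrier of 2.7 kcal/mol in electronic energy above the separated molecules at ωB97M-V/def2-TZVP//B3LYP-D3(BJ)/def2-SVP in the gas phase.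

The zero now stays at the separated molecules while the kind of energy changes. Zero-point energy comes next, with a barrier of 4.4 kcal/mol in electronic energy with zero-point energy above the separated molecules at ωB97M-V/def2-TZVP//B3LYP-D3(BJ)/def2-SVP in the gas phase. Enthalpy brings a barrier of 3.6 kcal/mol in enthalpy above the separated molecules at ωB97M-V/def2-TZVP//B3LYP-D3(BJ)/def2-SVP in the gas phase.

The free energy of activation is the free energy of the saddle point minus that of the reactants in their standard state, the quantity that enters the rate constant of transition-state theory.

Here the harmonic treatment yields a barrier of 17.2 kcal/mol in free energy (harmonic, 1 atm) above the separated molecules at ωB97M-V/def2-TZVP//B3LYP-D3(BJ)/def2-SVP in the gas phase. The treatment of the low modes enters in a barrier of 17.1 kcal/mol in free energy (low modes after Grimme, 1 atm) above the separated molecules at ωB97M-V/def2-TZVP//B3LYP-D3(BJ)/def2-SVP in the gas phase. The standard state enters in a barrier of 15.3 kcal/mol in free energy (harmonic, 1 M) above the separated molecules at ωB97M-V/def2-TZVP//B3LYP-D3(BJ)/def2-SVP in the gas phase. Both choices at once stand in a barrier of 15.2 kcal/mol in free energy (low modes after Grimme, 1 M) above the separated molecules at ωB97M-V/def2-TZVP//B3LYP-D3(BJ)/def2-SVP in the gas phase.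

The second question is the zero. The two partners also form a complex, and this minimum at the reactant end of the path is a starting point of its own. Counted from it, the saddle point stands at a barrier of 7.3 kcal/mol in electronic energy above the complex of the two partners at ωB97M-V/def2-TZVP//B3LYP-D3(BJ)/def2-SVP in the gas phase. The free-energy count from the same minimum comes out as a barrier of 10.4 kcal/mol in free energy (low modes after Grimme, 1 atm) above the complex of the two partners at ωB97M-V/def2-TZVP//B3LYP-D3(BJ)/def2-SVP in the gas phase.

How far apart do the two zeros lie on the level of the geometries? Counted from the complex of the two partners the barrier in electronic energy at B3LYP-D3(BJ)/def2-SVP in the gas phase is 6.6 kcal/mol higher than counted from the separated molecules. One caution: in a basis of this size each partner borrows the other's basis functions once the two are close, which lowers the complex and the transition state by a few kcal/mol against the separated molecules (basis-set superposition).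

Where does the step lead? The path has a reaction energy of -26.3 kcal/mol in electronic energy between the minima at the two ends of the path at B3LYP-D3(BJ)/def2-SVP in the gas phase. The step has a reaction energy of -34.0 kcal/mol in electronic energy between the minima at the two ends of the path at ωB97M-V/def2-TZVP//B3LYP-D3(BJ)/def2-SVP in the gas phase.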